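In `[N-:2]=[N+:5]=[O:3].CCC[C:4]#[C:1]C>>CCC[c:4]1[n:2][n:5][o:3][c:1]1C`, the bonds to be made are O3-C1 and N2-C4. As drawn, from left to right, this step is a 1,3-dipolar cycloaddition of nitrous oxide to an alkyne. Two molecules stand on the left. Nitrous oxide, `[N-:2]=[N+:5]=[O:3]`, is an open chain of three atoms with N2 and O3 as its ends; N2 carries the formal negative charge, N5 the formal positive one, and N5-N2 and O3-N5 are drawn double. The alkyne `C[C:1]#[C:4]CCC` has its triple bond between C1 and C4; C1 bears a methyl group and C4 a propyl group. One molecule stands on the right: the oxadiazole `CCC[c:4]1[n:2][n:5][o:3][c:1]1C`, with a five-membered ring of C1, C4, N2, N5 and O3 and no formal charge. In that ring the oxygen end O3 is bonded to C1, the carbon with the methyl group, and the nitrogen end N2 to C4, the carbon with the propyl group. The triple bond C1-C4 and the double bonds O3-N5 and N5-N2 of the left side are gone as such; these three atom pairs remain bonded, as ring bonds of the product. Geometries, harmonic frequencies and energies are all computed at B3LYP-D3(BJ)/def2-SVP in the gas phase; the class is one in which two molecules become one; the two reaction energies told here are taken between the separate, relaxed molecules of the two sides, as the product side's energy less the reactant side's. The electronic reaction energy of this step, -45.2 kcal/mol, becomes -41.8 kcal/mol with zero-point energy: the correction amounts to +3.4 kcal/mol. The correction is a change in zero-point energy, the energy that every vibration keeps even at absolute zero: where two molecules join, part of their translation and rotation turns into new vibrations, which add to the product side's zero-point energy. Leaving the class aside and counting all 30,156 computed steps in which two molecules become one, none larger than 28 non-hydrogen atoms, the median of the corrections is +4.5 kcal/mol and four in five fall between +3.4 kcal/mol and +5.6 kcal/mol; where no class is known, the rule by the count of molecules serves: add 4.5 kcal/mol to the electronic reaction energy and keep a margin of 1.1 kcal/mol. That margin comes from the classes counted, most of them cycloadditions, and holds less often outside them. Narrowed to this class (119 counted steps) the median correction is +3.6 kcal/mol and four in five fall between +3.3 kcal/mol and +3.8 kcal/mol; the step told here stands inside that range. Knowing the class sharpens the estimate: add 3.6 kcal/mol to the electronic reaction energy of a further step to reach the one with zero-point energy, margin 0.3 kcal/mol, and at least four in five of the counted corrections lie that near the median; both margins are on the correction between the two kinds of energy, neither on the level's own error. On this step, by the count of molecules alone, -45.2 kcal/mol plus 4.5 kcal/mol gives -40.7 kcal/mol, which lies 1.1 kcal/mol from the computed -41.8 kcal/mol: inside the count's margin of 1.1 kcal/mol. The class's rule on this step: -45.2 kcal/mol plus 3.6 kcal/mol gives -41.6 kcal/mol, which lies 0.2 kcal/mol from the computed -41.8 kcal/mol, inside the class's margin of 0.3 kcal/mol; the nearer estimate is the class's.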